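The question is this: what does `C[C@H:9]1[CH:8]=[C:2](OC(C)(C)C)[CH2:5][N:6]=[N:3]1` give when it loses dinitrogen, which alkene can form, and how high is the barrier on each path?

The reactant is a six-membered ring of four carbons and two nitrogens. Its atoms run C2, C8, C9, N3, N6, C5 and back to C2. C2 carries the tert-butoxy group through its oxygen and is doubly bonded to C8, which carries one hydrogen. C9 stands next to C8, bears a methyl group and one hydrogen, and is bonded to N3. C5 is a methylene group bonded to C2 and to N6. N3 and N6 are joined by a double bond.

For dinitrogen to leave, both ring bonds from carbon to nitrogen must go: C9-N3 breaks and C5-N6 breaks. N6-N3 becomes the triple bond of dinitrogen. C9-C8 rises to a double bond, C2-C5 rises to a double bond, and C8-C2 drops to a single bond. What remains is therefore an open chain C5, C2, C8, C9, with the tert-butoxy group on C2 and the methyl group on C9.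

The two paths start from the same reactant and change the same bonds, and each goes by the name of its alkene. The Z-alkene path is `CC(C)(C)O[C:2]1=[CH:8][C@H:9](C)[N:3]=[N:6][CH2:5]1>>CC(C)(C)O[C:2](/[CH:8]=[CH:9]\C)=[CH2:5].[N:6]#[N:3]`. The E-alkene path is `CC(C)(C)O[C:2]1=[CH:8][C@H:9](C)[N:3]=[N:6][CH2:5]1>>CC(C)(C)O[C:2](/[CH:8]=[CH:9]/C)=[CH2:5].[N:6]#[N:3]`. In the Z-alkene, the methyl group and C2 stand cis across C8-C9; in the E-alkene they stand trans.

The forecaster pictured the methyl group on C9 turning outward or inward as the ring opened. Outward turning should give the E-alkene, and inward turning should give the Z-alkene. An inward methyl group would come close to the hydrogens on C5 and to the departing dinitrogen. An outward methyl group would meet nothing of the kind. The forecaster judged that the tert-butoxy group on C2 would be too remote to tell the two paths apart. Its electronic push was thought to help both paths equally. The forecaster expected that the E-alkene path would have the lower barrier. The forecaster reasoned that the Z-alkene path would carry a penalty for the inward methyl group, and that this penalty would be the gap between the two paths.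

The level is ωB97M-V/def2-TZVP//B3LYP-D3(BJ)/def2-SVP in the gas phase and the energies are given in electronic energy, unless something else is named; a barrier is counted from the reactant at its lowest located minimum. On the order of the two paths, the blind forecast that the E-alkene path would have the lower barrier holds: the barrier in electronic energy above the reactant at its lowest located minimum at ωB97M-V/def2-TZVP//B3LYP-D3(BJ)/def2-SVP in the gas phase on the Z-alkene path, 16.8 kcal/mol, is higher than that on the E-alkene path, 11.8 kcal/mol. The blind forecast of 3.0 kcal/mol for the gap by which the E-alkene path would lie below the other, both barriers taken in electronic energy above the reactant at its lowest located minimum at ωB97M-V/def2-TZVP//B3LYP-D3(BJ)/def2-SVP in the gas phase, came out 2.0 kcal/mol too small, which counts as a hit.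

Stated as a separation between the two paths, the barrier in electronic energy above the reactant at its lowest located minimum at ωB97M-V/def2-TZVP//B3LYP-D3(BJ)/def2-SVP in the gas phase of the Z-alkene path lies 5.0 kcal/mol above that of the E-alkene path. The E-alkene path is favoured over the Z-alkene path, of the paths computed.

What remains is how the two transition states compare in the bonds that break, with bond order and charge as the measures. By bond order is meant the Wiberg bond order in the IAO basis, by charge the IAO charge, at B3LYP-D3(BJ)/def2-SVP. Each path has two breaking bonds to compare, beginning with the Z-alkene path. At the Z-alkene transition state, C5-N6 and C9-N3 are about equally far along. At the E-alkene transition state, C9-N3 and C5-N6 are about equally far along. Setting the two paths beside each other, the two paths are about the same in the mean share of their change in bond order that the two breaking bonds have made, the charge on C9, the charge on C5, the charge on N6, the charge on N3 and the synchronicity, all at the transition state.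

The two product sides hold the same dinitrogen and differ in the alkene. For the overall step, the reaction energy in electronic energy between the separate, relaxed molecules of the two sides at ωB97M-V/def2-TZVP//B3LYP-D3(BJ)/def2-SVP in the gas phase on the Z-alkene path, -34.7 kcal/mol, is higher than that on the E-alkene path, -37.8 kcal/mol.

One further pair of barriers remains to be read beside the first. The barrier in electronic energy above the reactant at its lowest located minimum at B3LYP-D3(BJ)/def2-SVP in the gas phase on the Z-alkene path, 13.6 kcal/mol, is higher than that on the E-alkene path, 9.4 kcal/mol.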